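The forecaster could see the structures, the bonds that change, the level, the medium and what was asked, and it could see no number of the calculation. How high the barrier stands, how long each breaking bond is at the transition state and where that point lies on the path cannot be read off a drawing. These were the questions put to it.

The step as drawn is `O=C[C:1]1=[CH:2][CH2:4][C:8](=[O:9])[CH2:5]1>>O=C[C:1]([CH:2]=[CH2:4])=[CH2:5].[C-:8]#[O+:9]`.

The step drawn here, read from left to right, is a cheletropic loss of carbon monoxide from a cyclic ketone to a diene.

The ring of the ketone has five members: C1, C2, C4, C8 and C5. C1 carries the formyl group, C1 and C2 share the one carbon-carbon double bond of the ring, and C8 is the carbonyl carbon, double-bonded to O9. C8 is flanked by two methylene carbons, and these are unlike: C5 is joined to C1, which bears the formyl group, while C4 is joined to C2, which bears a hydrogen. The bonds C4-C8 and C5-C8 break, so C8 and O9 leave as carbon monoxide. Among the four remaining ring carbons, C1-C5 and C4-C2 each rise to a double bond and C2-C1 drops to a single bond.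

The forecaster reasoned that two strong carbon-carbon single bonds would have to weaken before the new pi bonds could form. It expected a further cost from the rehybridization of C8 toward the linear triple bond of carbon monoxide. Conjugation with the formyl group was thought to take something off that cost. The forecaster mistakenly argued that the same group would help C5 delocalize the character developing in its breaking bond, when in fact the group sits on the middle carbon of the allyl unit C5-C1-C2 and is placed to do this for C4 instead. It concluded that C5-C8 should be the longer of the two bonds at the transition state. The forecaster reasoned that a concerted pericyclic event should keep the two lengths close. The forecaster pictured both bonds as stretched and the diene as only partly formed at that point, and it concluded that the transition state should stand in the middle of the path.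

The energies that come next share one footing: what follows is free energy (low modes after Grimme, 1 M) at B3LYP-D3(BJ)/def2-TZVP on geometries from B3LYP-D3(BJ)/def2-SVP in the gas phase wherever nothing else is named, with each barrier counted from the minimum at the reactant end of the path. The calculation gives a barrier in free energy (low modes after Grimme, 1 M) above the minimum at the reactant end of the path at B3LYP-D3(BJ)/def2-TZVP//B3LYP-D3(BJ)/def2-SVP in the gas phase that comes to 42.6 kcal/mol. The blind forecast of 43.0 kcal/mol for the barrier in free energy (low modes after Grimme, 1 M) above the minimum at the reactant end of the path at B3LYP-D3(BJ)/def2-TZVP//B3LYP-D3(BJ)/def2-SVP in the gas phase lies 0.4 kcal/mol over the calculated value and counts as a hit. The step as a whole carries a reaction energy of 15.0 kcal/mol in free energy (low modes after Grimme, 1 M) between the minima at the two ends of the path at B3LYP-D3(BJ)/def2-TZVP//B3LYP-D3(BJ)/def2-SVP in the gas phase.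

The geometry comes next. The path opens with a C4-C8 distance of 1.54 Å at the reactant end of the path and a C5-C8 distance of 1.54 Å. The optimised saddle structure has a C4-C8 distance of 2.30 Å at the transition state. The forecast of 2.10 Å for C4-C8 is 0.20 Å shorter than the calculated value. For the bond on the side of the formyl group, the structure has a C5-C8 distance of 1.99 Å. The forecast of 2.25 Å for C5-C8 is 0.26 Å longer than the calculated value. The forecast that C5-C8 would be the longer of the two bonds does not hold.

The electronic side of the same structure needs one definition: by bond order is meant the Wiberg bond order in the IAO basis, by charge the IAO charge, at B3LYP-D3(BJ)/def2-SVP. The two breaking bonds carry a bond order of 0.31 for C4-C8 at the transition state and a bond order of 0.49 for C5-C8. Within the carbon framework the computed values are a bond order of 1.52 for C4-C2, a bond order of 1.33 for C1-C5 and a bond order of 1.33 for C2-C1. The departing carbonyl unit has a bond order of 2.28 for C8-O9. Its carbon appears as C8 with a charge of 0.39 e at the reactant end of the path and as C8 with a charge of 0.23 e at the transition state.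

How far the breaking bonds have come is the remaining question. C4-C8 has covered 68% of the way to its product bond order, and C5-C8 has covered 50% of the way to its product bond order. The two breaking bonds have made 59% of their change in bond order on average. The step shows a synchronicity of 0.85 at the transition state. The blind forecast that the transition state would be central holds: this is a central transition state.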